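Which bonds have to be made and which broken in `CC(C)[N:6]=[N+:4]=[N-:9].CC(=O)[C:1]#[CH:3]>>CC(=O)[c:1]1[n:6](C(C)C)[n:4][n:9][cH:3]1`? Two bonds form, N6-C1 and N9-C3, and the drawing marks none as broken. N6 carries the isopropyl group in the azide and keeps it; C1 carries the acetyl group, and C3 is the terminal carbon of the alkyne, with its hydrogen. The new bonds close a five-membered ring of C1, N6, N4, N9 and C3 in the product. The calculation also has the order of C1-C3 and of N4-N9 going down from one end of the path to the other. As drawn, from left to right, this step is a 1,3-dipolar cycloaddition of an azide to an alkyne.

A barrier is always a barrier at some level, and a sceptic asks first of all which one. The level is B3LYP-D3(BJ)/def2-SVP in the gas phase, the energies are given in electronic energy and a barrier is counted from the separated molecules, unless something else is named. That same level, B3LYP-D3(BJ)/def2-SVP, optimised the saddle point and the minima on both sides; each other level named here is a single point on those geometries. So three things are open. By how much does the barrier differ from level to level? How high is it at each? What energy separates the two sides of the step?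

Begin with the term that the geometry's own level adds to its functional. What does it contribute? At B3LYP-D3(BJ)/def2-SVP, in electronic energy, the D3(BJ) dispersion term lowers the barrier, counted from the separated molecules, by 7.3 kcal/mol. Next, what does a change of both functional and basis set do? Going from B3LYP-D3(BJ)/def2-SVP to M06-2X/6-311+G(d,p)//B3LYP-D3(BJ)/def2-SVP, in electronic energy in the gas phase, raises the barrier, counted from the separated molecules, by 5.8 kcal/mol. And a change of functional alone, with the basis set kept? Going from B3LYP-D3(BJ)/def2-SVP to PBE0-D3(BJ)/def2-SVP//B3LYP-D3(BJ)/def2-SVP, in electronic energy in the gas phase, moves the barrier, counted from the separated molecules, by 0.5 kcal/mol: the two values count as about the same. Now that functional stays and the basis set changes. Going from B3LYP-D3(BJ)/def2-SVP to PBE0-D3(BJ)/def2-TZVP//B3LYP-D3(BJ)/def2-SVP, in electronic energy in the gas phase, raises the barrier, counted from the separated molecules, by 3.3 kcal/mol. One further functional remains, on the original basis set. Going from B3LYP-D3(BJ)/def2-SVP to ωB97X-D/def2-SVP//B3LYP-D3(BJ)/def2-SVP, in electronic energy in the gas phase, raises the barrier, counted from the separated molecules, by 3.9 kcal/mol.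

With the shifts in hand, what are the barriers themselves? Keeping the structures of the saddle point and of the minima on both sides as B3LYP-D3(BJ)/def2-SVP gave them, the barrier in electronic energy above the separated molecules in the gas phase is 8.4 kcal/mol at B3LYP-D3(BJ)/def2-SVP, 15.7 kcal/mol at B3LYP/def2-SVP, 14.2 kcal/mol at M06-2X/6-311+G(d,p), 7.9 kcal/mol at PBE0-D3(BJ)/def2-SVP, 11.7 kcal/mol at PBE0-D3(BJ)/def2-TZVP and 12.3 kcal/mol at ωB97X-D/def2-SVP.

Now the two ends of the step, level by level, in the same order. For the opening pair of levels the calculation gives a reaction energy of -81.1 kcal/mol in electronic energy between the separate, relaxed molecules of the two sides at B3LYP-D3(BJ)/def2-SVP in the gas phase and a reaction energy of -74.1 kcal/mol in electronic energy between the separate, relaxed molecules of the two sides at B3LYP/def2-SVP//B3LYP-D3(BJ)/def2-SVP in the gas phase. Next in line stand a reaction energy of -79.6 kcal/mol in electronic energy between the separate, relaxed molecules of the two sides at M06-2X/6-311+G(d,p)//B3LYP-D3(BJ)/def2-SVP in the gas phase and a reaction energy of -90.4 kcal/mol in electronic energy between the separate, relaxed molecules of the two sides at PBE0-D3(BJ)/def2-SVP//B3LYP-D3(BJ)/def2-SVP in the gas phase. The list closes with a reaction energy of -82.9 kcal/mol in electronic energy between the separate, relaxed molecules of the two sides at PBE0-D3(BJ)/def2-TZVP//B3LYP-D3(BJ)/def2-SVP in the gas phase and a reaction energy of -87.6 kcal/mol in electronic energy between the separate, relaxed molecules of the two sides at ωB97X-D/def2-SVP//B3LYP-D3(BJ)/def2-SVP in the gas phase.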